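The bonds to be made and broken are read from the labelled reaction `N#CC[N+:2]([CH-:3][CH:6]=[CH2:7])=[CH2:4]>>N#CC[N:2]1[CH:3]=[CH:6][CH2:7][CH2:4]1`. As drawn, from left to right, this step is a 1,5-electrocyclisation of a C-vinyl azomethine ylide. The reactant is an open chain in which N2 bears the formal positive charge and C3 the formal negative charge. N2 is doubly bonded to C4 and singly bonded to C3, and its third substituent is a methylene group that carries the cyano group. C3 is a carbon with one hydrogen, and it bears the vinyl group made up of C6 and C7. C4-C7 is the new bond, joining the two methylene ends of the chain. No atom leaves its partner entirely, as drawn. N2-C4 drops to a single bond, C6-C7 drops to a single bond, and C3-C6 rises to a double bond. The product is a neutral five-membered ring of one nitrogen and four carbons. Each of C4 and C7 bears two hydrogens on both sides of the step. Both levels are run on one set of geometries, from B3LYP-D3(BJ)/def2-SVP; reaction energies are differences between the reactant and the product, each at its lowest located minimum; the energies are electronic, in the gas phase. At B3LYP-D3(BJ)/def2-SVP this step's reaction energy is -41.1 kcal/mol; at ωB97M-V/def2-TZVP it is -49.0 kcal/mol; the shift is -7.9 kcal/mol. Over 124 counted steps of this class, the median shift is -6.4 kcal/mol, with eight of ten between -8.1 kcal/mol and -3.9 kcal/mol; this step is among those counted and lies inside that span. For a further step in this class, the class's rule gives that step's reaction energy at ωB97M-V/def2-TZVP as the one at B3LYP-D3(BJ)/def2-SVP less 6.4 kcal/mol, with a margin of 2.5 kcal/mol (how far that span reaches from its median); the margin tells how well the one level can stand in for the other in this class, not how accurate either is. On this step: -41.1 kcal/mol less 6.4 kcal/mol gives -47.5 kcal/mol; the value computed at ωB97M-V/def2-TZVP is -49.0 kcal/mol, 1.5 kcal/mol away, inside the margin.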